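A: Begin with the groups on the reacting atoms: `c1cccc(-n2c(c(/C=C3\SC(=S)N([CH:5]CC(C)C)C3=O)c(C)n2)Cl)c1.COC([CH:7]=[CH2:3])=O>>C1(=C\c2c(nn(-c3ccccc3)c2Cl)C)/C(N([C@@H:5](CC(C)C)[CH2:3][CH:7]C(=O)OC)C(=S)S1)=O`. C5 is bonded to the ring nitrogen and to an isobutyl chain, and it bears one hydrogen. C3 is the terminal methylene of the methyl acrylate, and C7 beside it carries the ester group.

B: Which bonds change?

A: C5-C3 forms, and C3-C7 becomes a single bond. What happens here is an addition of a carbon radical to an alkene that carries an acceptor group.

B: What would one expect from the structures alone?

A: The forecaster reasoned that the lone pair of the ring nitrogen would make the radical at C5 nucleophilic, which would suit the acrylate. The forecaster argued that trading a pi bond for a carbon-carbon sigma bond should release energy, with the ester group stabilising the new radical on C7. The transition state should therefore come early, with C5-C3 long. It expected moderate stabilisation of the attacking radical to push the transition state slightly later than for a very reactive radical.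

B: And the barrier?

A: The forecaster assumed that contact modes between the two partners would tighten at the saddle point. The isobutyl chain and the acrylate should also lose some freedom, and that should add to the free energy barrier.

B: Now the geometry. What does the saddle point show at the new bond?

A: The optimised structure has a C5-C3 distance of 2.27 Å in the transition structure. The guess of 2.28 Å for C5-C3 is 0.01 Å longer than the calculated value.

B: And the alkene bond?

A: The calculation yields C3-C7 measuring 1.33 Å at the reactant end of the path, a C3-C7 distance of 1.35 Å at the saddle and a C3-C7 distance of 1.48 Å at the product end.

B: What about the new bond on the product side?

A: That bond comes to a C5-C3 distance of 1.54 Å in the path's last minimum.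

B: How large is the barrier, then?

A: For the energies, numbers mean gas-phase free energy (low modes after Grimme, at 298 K and 1 atm), measured from the two partners' complex. The origin of both energies and geometries is OrbMol v2 (a neural network potential). The step has a barrier of 6.4 kcal/mol. The blind forecast of 9.5 kcal/mol for the barrier lies 3.1 kcal/mol over the calculated value. The barrier starts from a single arrangement and conformer of the partners, and a lower one is not ruled out.

B: And the balance of the step?

A: It comes with a reaction energy of -20.5 kcal/mol, between the path's two minima. The potential stands in for ωB97M-V/def2-TZVPD.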